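I start with the drawing, the way I would with any new substrate. The substrate is `C[C:5]1=[C:6](C(F)F)[N:8](C)[C:4](=[O:1])[C:9]1=O`. It is a ring of five atoms with one nitrogen in it.

Going round with the labels, C5 carries a methyl group and is double-bonded to C6. C6 carries the difluoromethyl group and is bonded to N8, which carries a methyl group of its own. N8 is bonded to C4, a carbonyl carbon with O1 as its oxygen. C4 is bonded to C9, a second carbonyl carbon, and C9 closes the ring back to C5. So two carbonyl groups sit side by side, and C4 is tied into the ring by N8 on one side and by C9 on the other.

The reaction as drawn, with the labels on, is `C[C:5]1=[C:6](C(F)F)[N:8](C)[C:4](=[O:1])[C:9]1=O>>C[C:5](/[C:6](C(F)F)=[N:8]/C)=[C:9]=O.[C-:4]#[O+:1]`. The step drawn here, read from left to right, is a loss of carbon monoxide from a pyrrole-2,3-dione to an imidoylketene.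

Reading across the arrow, C4 leaves with O1 as carbon monoxide, and the other ring atoms stay behind as one open chain. N8-C4 breaks and C4-C9 breaks. N8-C6 rises to a double bond, C9-C5 rises to a double bond, and C5-C6 drops to a single bond. C4-O1 is drawn double on the left and triple on the right. The two methyl groups and the difluoromethyl group stay on the atoms that carry them in the ring.

A forecaster looked at these structures and made its guesses about how the ring would come apart. The forecaster reasoned that C4-C9 would be the weakest link of the ring, a bond between two carbonyl carbons. It thought N8-C4 would be stiffer, an amide bond with the nitrogen lone pair feeding the carbonyl. The forecaster expected C4-C9 to lengthen first and N8-C4 to give way afterward. It pictured a path with two recognisable stages, the first a stretching of C4-C9 and the second the rupture of N8-C4. The forecaster judged that the transition state would be central, since the first bond should need considerable stretching before the ring could open. The forecaster also guessed a figure for the barrier, and it thought the step would call for strong heating.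

Now to the calculation. What follows is electronic energy at B3LYP-D3(BJ)/def2-SVP in the gas phase wherever nothing else is named, with each barrier counted from the minimum at the reactant end of the path. By bond order is meant the Wiberg bond order in the IAO basis.

The place to keep your eye on is C4 and its two ties to the ring: at 1% of the stretch of the path in which the bonds change the electronic energy at B3LYP-D3(BJ)/def2-SVP in the gas phase is 8.9 kcal/mol above the minimum at the reactant end of the path, with N8-C4 at 1.41 Å (bond order 1.09), C4-C9 at 1.70 Å (0.79).

Do the two ties let go together or one after the other? N8-C4 reaches half of its change at 37% of the stretch of the path in which the bonds change, and C4-C9 reaches half of its change at 42% of that stretch. On the sequence itself, the blind forecast that C4-C9 would change before N8-C4 along the path stays open: the calculation does not settle it.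

Where along this stretch is the top of the climb? The transition state lies at 60% of the stretch of the path in which the bonds change. And its position: the blind forecast that the transition state would be central does not hold: judged by how far the bond changes have come, the transition state is late.

How high is that top? The crest of the path comes with a barrier in electronic energy above the minimum at the reactant end of the path at B3LYP-D3(BJ)/def2-SVP in the gas phase that comes to 50.9 kcal/mol. Beside it goes a barrier in electronic energy above the minimum at the reactant end of the path at ωB97M-V/def2-TZVP//B3LYP-D3(BJ)/def2-SVP in the gas phase that comes to 48.6 kcal/mol. The blind forecast of 33.0 kcal/mol for the barrier in electronic energy above the minimum at the reactant end of the path at B3LYP-D3(BJ)/def2-SVP in the gas phase lies 17.9 kcal/mol under the calculated value.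

What shape does the whole climb have? The blind forecast that the path would run in two stages does not hold: the path has a single stage.

Now back to C4 and the same two ties, on the other side of the crest: at 98% of the stretch of the path in which the bonds change the electronic energy at B3LYP-D3(BJ)/def2-SVP in the gas phase is 46.8 kcal/mol above the minimum at the reactant end of the path, with N8-C4 at 2.49 Å (bond order 0.11), C4-C9 at 2.79 Å (0.03). At 98% of that stretch the path is not yet at its end: the energy there lies 4.9 kcal/mol above the minimum at the product end of the path. The step comes with a 41.9 kcal/mol reaction energy in electronic energy between the minima at the two ends of the path at B3LYP-D3(BJ)/def2-SVP in the gas phase. On the same geometries the more reliable ωB97M-V/def2-TZVP gives this step a reaction energy of +33.3 kcal/mol.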